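`CO[C:7]1=[C:10](C)[C@H:4]2[CH:6]=[C:1](C)[C@@H:3]1[C:5](=O)[O:8]2`

As drawn, a methoxy group sits on C7 and methyl groups sit on C10 and C1, with C7 and C1 both bonded to the reacting carbon C3, and C10 bonded to the reacting carbon C4: `CO[C:7]1=[C:10](C)[C@H:4]2[CH:6]=[C:1](C)[C@@H:3]1[C:5](=O)[O:8]2>>CO[c:7]1[cH:3][c:1](C)[cH:6][cH:4][c:10]1C.O=[C:5]=[O:8]`. The step drawn here, read from left to right, is a retro-Diels-Alder loss of carbon dioxide from the bicyclic adduct of a 2-pyrone and an alkyne. The adduct is a bicycle with two bridgehead carbons, C3 and C4, each carrying one hydrogen. Three bridges of two atoms join them: the C7-C10 double bond, the C1-C6 double bond, and a lactone bridge of C5 and O8, in which C5 bears the carbonyl oxygen. C5 is attached to C3, and O8 is attached to C4, whose other neighbours are C6 and C10. The product side holds two molecules: a benzene ring carrying one methoxy group and two methyl groups, and carbon dioxide. Between atoms that were apart, no new bond appears. C3-C5 breaks and C4-O8 breaks. The six carbons C3, C7, C10, C4, C6 and C1 make up the benzene ring, with C1-C6 and C7-C10, drawn double in the adduct, now among its ring bonds. C3-C1, C3-C7, C6-C4 and C4-C10 gain double-bond character. O8-C5 rises to a double bond. The energies are electronic, in the gas phase; a reaction energy is the difference between the separate, relaxed molecules of the two sides; only the level of the energy changes: the geometries are those of B3LYP-D3(BJ)/def2-SVP. This step's reaction energy reads -47.0 kcal/mol at B3LYP-D3(BJ)/def2-SVP and -52.1 kcal/mol at B3LYP-D3(BJ)/def2-TZVP, a shift of -5.1 kcal/mol. Within the class, over 367 counted steps, the median shift is -5.2 kcal/mol, with eight of ten between -6.1 kcal/mol and -4.8 kcal/mol; this step, one of those counted, lies inside that span. As to a further step of the class, the class's rule gives its reaction energy at B3LYP-D3(BJ)/def2-TZVP as the one at B3LYP-D3(BJ)/def2-SVP less 5.2 kcal/mol, usually to within 0.9 kcal/mol, as far as that span reaches from the median; it is the shift's spread that the margin measures: how near either level comes to the true value is another matter. Applied to this step, the rule turns -47.0 kcal/mol into -52.2 kcal/mol (less 5.2 kcal/mol), against -52.1 kcal/mol at B3LYP-D3(BJ)/def2-TZVP; 0.1 kcal/mol apart, inside the margin.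

How often such an estimate holds was counted on some computed cases of the class; for further cases it may hold less often.

B3LYP-D3(BJ)/def2-TZVP puts this step's reaction energy too low: on the same geometries ωB97M-V/def2-TZVP gives -43.8 kcal/mol.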